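Start with what the drawing gives: `CCC/[C:9](C)=[S+:1]/[O-:3].C1CC1[C:8]#[CH:4]>>CCC[C@:9]1(C)[S:1][O:3][CH:4]=[C:8]1C1CC1`. On the sulfine side, `CCC/[C:9](C)=[S+:1]/[O-:3]`, C9 carries a propyl chain and a methyl group and stands in a double bond to S1. S1 bears a formal positive charge and is bonded to O3, which bears a formal negative charge. The three atoms C9, S1 and O3 form one chain, with a carbon at one end and an oxygen at the other. On the other side, `[CH:4]#[C:8]C1CC1`, C8 carries a cyclopropyl group and stands in a triple bond to C4, and C4 is the terminal carbon with its hydrogen.

The step drawn here, read from left to right, is a 1,3-dipolar cycloaddition of a sulfine (a thiocarbonyl oxide) to an alkyne.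

Two bonds form: C9-C8 and O3-C4. C9 ends up joined to C8 and O3 to C4, so a ring closes in `CCC[C@:9]1(C)[S:1][O:3][CH:4]=[C:8]1C1CC1`, and its five atoms are C9, S1, O3, C4 and C8. C9-S1 drops to a single bond, and C8-C4 is drawn as a double bond in this ring. C9 now bears four different groups: the propyl chain, the methyl group, S1 and C8. C8 keeps its cyclopropyl group. The formal charges on S1 and O3 are gone in this structure.

Three things stay open about the path between these two ends: where the transition state lies, how high it stands, and how far the bond changes have come there.

Energies are given in electronic energy at B3LYP-D3(BJ)/def2-SVP in the gas phase, unless something else is named, and a barrier is counted from the complex of the two partners. The charges are IAO charges and the bond orders are of Wiberg's kind, in the IAO basis. The atoms to look at are C9 with C8 and O3 with C4. At 2% of the stretch of the path in which the bonds change the electronic energy at B3LYP-D3(BJ)/def2-SVP in the gas phase is 12.2 kcal/mol above the complex of the two partners, with C9-C8 at 2.70 Å (bond order 0.05), O3-C4 at 2.45 Å (0.07).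

Where does the transition state lie? The transition state lies at 39% of the stretch of the path in which the bonds change.

How high is the barrier? The climb comes out as a 23.2 kcal/mol barrier in electronic energy above the complex of the two partners at B3LYP-D3(BJ)/def2-SVP in the gas phase. Beside it the calculation places a 31.1 kcal/mol barrier in electronic energy above the complex of the two partners at ωB97M-V/def2-TZVP//B3LYP-D3(BJ)/def2-SVP in the gas phase.

How far have the bond changes come at this transition state? Judged by how far the bond changes have come at the transition state, 32% on average (under 40% early, over 60% late), the transition state is early; the per cent of the stretch says where it lies on the way, which is another measure. Along the path the bonds change in one stage.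

Beyond the transition state, C9-C8 and O3-C4 are again the bonds to look at. At 50% of the stretch of the path in which the bonds change the electronic energy at B3LYP-D3(BJ)/def2-SVP in the gas phase is 20.6 kcal/mol above the complex of the two partners, with C9-C8 at 2.18 Å (bond order 0.48), O3-C4 at 1.92 Å (0.53). At 50% of that stretch the path is not yet at its end: the energy there lies 71.3 kcal/mol above the minimum at the product end of the path. Over the whole path the calculation finds a reaction energy of -50.7 kcal/mol in electronic energy between the minima at the two ends of the path at B3LYP-D3(BJ)/def2-SVP in the gas phase. A basis as small as def2-SVP describes oxidised sulfur poorly. B3LYP-D3(BJ)/def2-SVP puts this step's reaction energy too low: on the same geometries ωB97M-V/def2-TZVP gives -41.6 kcal/mol.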